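The bonds to be made and altered stand in `C[CH:3]=[C:5]=O.FC(F)(F)[CH:7]=[O:6]>>C[C@@H:3]1[C:5](=O)[O:6][C@H:7]1C(F)(F)F`: C3-C7 and C5-O6 are the new ones, and C3-C5 and C7-O6 are double bonds of the reactants. On the left are a ketene and an aldehyde. In the ketene, C3 carries the methyl group and one hydrogen and is double-bonded to C5, and C5 is double-bonded in turn to its own oxygen, with no further substituent. In the aldehyde, C7 carries the trifluoromethyl group and one hydrogen and is double-bonded to O6. C3-C7 forms and links the two carbon skeletons. C5-O6 forms and links the central carbon of the ketene to the aldehyde oxygen. C3-C5 drops to a single bond, and C7-O6 drops to a single bond. The oxygen on C5 takes on no new partner and remains a carbonyl oxygen, so C5 ends as the carbonyl carbon of an ester group. Going round the atoms gives C3, C5, O6, C7 and back to C3: a four-membered ring, a beta-lactone. The methyl group stands on C3 and the trifluoromethyl group on C7, two neighbouring ring atoms, each of which keeps its one hydrogen and is drawn as a stereocentre in the product. How high is the saddle point between the two reactants and the lactone?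

Each number in a solvent rests on single points at the gas-phase geometries, in electronic energy at B3LYP-D3(BJ)/def2-SVP, and is set against the gas phase; the barrier is counted from the complex of the two partners; up to 0.5 kcal/mol counts as about the same. The calculation gives a barrier of 21.6 kcal/mol in the gas phase for this step. In the conductor-like model acetonitrile lowers the barrier by 1.8 kcal/mol and toluene lowers it by 0.9 kcal/mol. In SMD acetonitrile lowers the barrier by 1.6 kcal/mol and toluene lowers it by 0.6 kcal/mol. Which of the two continuum models is used, the conductor-like one or SMD, moves the barrier by no more than 0.5 kcal/mol for either solvent. Charges are IAO charges. The labelled atoms are C3 and C5 of the ketene and C7 and O6 of the aldehyde as drawn; C3-C7 and C5-O6 form at them, and C3-C5 and C7-O6 each drop to a single bond. Signs aside, the labelled atoms bear 0.13 e more charge at the transition state than at the reactant end of the path. Take 100 steps computed alike whose labelled atoms bear over 0.10 e more charge, signs aside, at the transition state: acetonitrile in the conductor-like model lowers the barrier in 64 of them, leaves it about the same in 21 and raises it in 15; this step is among the 64 with the lower barrier; in SMD acetonitrile lowers this step's barrier.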